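`C[C:1]1=[CH:9][C@H:4]2[C:6](=O)[O:3][C@@H:2]1[C:8](c1ccccc1)=[CH:10]2`

The bonds to put a finger on are C4-C6 and C2-O3, in this reaction as drawn: `C[C:1]1=[CH:9][C@H:4]2[C:6](=O)[O:3][C@@H:2]1[C:8](c1ccccc1)=[CH:10]2>>O=[C:6]=[O:3].C[c:1]1[cH:2][c:8](-c2ccccc2)[cH:10][cH:4][cH:9]1`. Both of them break, and no bond forms between atoms that were apart in the starting material. That starting material is `CC1=C[C@@H]2C=C(c3ccccc3)[C@H]1OC2=O`, a bicyclic lactone with two carbon-carbon double bonds. The products are `O=C=O`, carbon dioxide, and `Cc1cccc(-c2ccccc2)c1`, a benzene ring that carries a methyl group and a phenyl group. As drawn, from left to right, this step is a retro-Diels-Alder loss of carbon dioxide from the bicyclic adduct of a 2-pyrone and an alkyne.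

Go round the adduct with the labels in hand. C4 and C2 are the bridgeheads, and each bears one hydrogen. Three links of two atoms each join them. The lactone link runs from C4 to the carbonyl carbon C6, from C6 to the ring oxygen O3, and from O3 to C2. Another link runs from C4 through C9 and C1 to C2, with the double bond between C9 and C1. The third runs from C4 through C10 and C8 to C2, with the double bond between C10 and C8.

Now the groups at these atoms. C1 carries the methyl group and C8 carries the phenyl group, and both of these carbons are bonded directly to C2. The bridgehead that holds the oxygen therefore stands between the methyl-bearing carbon and the phenyl-bearing carbon. The other bridgehead, C4, has C9 and C10 as neighbours, and each of those bears one hydrogen. C6 bears its carbonyl oxygen. C4-C6 is a carbon-carbon bond and C2-O3 a carbon-oxygen bond, and they sit at opposite bridgeheads.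

With C4-C6 and C2-O3 gone, the pieces sort themselves out. O3-C6 rises to a double bond, and with the carbonyl oxygen already on C6 the departing fragment is carbon dioxide. The carbons C4, C9, C1, C2, C8 and C10 make up the benzene ring of the product. C4-C10, C4-C9, C8-C2 and C2-C1, drawn single in the adduct, gain double-bond character as bonds of that ring. C10-C8 and C9-C1, drawn double in the adduct, are bonds of the same ring in the product. Every hydrogen stays on the carbon that held it in the adduct, and the methyl and phenyl groups stay on C1 and C8.

A bond's progress is the share made of its change in Wiberg bond order from end to end of the path; the energies, electronic, in the gas phase, at B3LYP-D3(BJ)/def2-SVP, count from the minimum at the reactant end of the path. The step has a barrier of 15.9 kcal/mol and a reaction energy of -50.9 kcal/mol. The saddle point in numbers: C4-C6 1.75 Å (bond order 0.65) and C2-O3 1.93 Å (bond order 0.45). The 372 steps of its class, computed alike, have a median of 39% for how far the two breaking bonds have come at the saddle point, and eight of ten lie between 36% and 41%; here it is 39% on the mean: this step lies inside that span. These steps split at their median reaction energy, -53.4 kcal/mol: the more downhill half has its saddle points at a median of 39%, the other half at 39%: within a point of each other: in this class the two halves do not part; this step is of the less downhill half. Beside two other classes computed alike, from the most downhill on, each with its median reaction energy and the median of how far the bonds have come at its saddle points: this step's own class, 372 steps: -53.4 kcal/mol, 39%; 237 steps of the kind a four-electron ring opening of a 2H-oxete: -27.4 kcal/mol, 49%; 79 steps of the kind a 1,3-dipolar cycloaddition of nitrous oxide to an alkene: +0.9 kcal/mol, 42%. Of every 100 steps of this step's class 0 have the bond in C4-C6's place further along at the saddle point, 83 the one in C2-O3's place, and in 17 the two are level or no call can be made; in this step C2-O3 is the further along. On a next step of this step's class allow for 3 points to either side of the class's median: eight of ten or more of its steps lie within that. At the more reliable ωB97M-V/def2-TZVP the median reaction energy for the 1,3-dipolar cycloaddition of nitrous oxide to an alkene would be about -5 kcal/mol in place of +0.9 kcal/mol, so over half of the steps counted for it are downhill, not uphill.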